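`C/[N:1]=[C:4](\c1cccc([N+](=O)[O-])c1)[N:9]=[N+:2]=[N-:5]>>C[n:1]1[c:4](-c2cccc([N+](=O)[O-])c2)[n:9][n:2][n:5]1`

`COC(OC)/[C:4](=[N:1]\C)[N:9]=[N+:2]=[N-:5]>>COC(OC)[c:4]1[n:1](C)[n:5][n:2][n:9]1`

The two reactions shown share their class: either one, taken from left to right as drawn, is an azide-tetrazole ring closure.

The single change between the two structures is the group on C4: a 3-nitrophenyl group in the 3-nitrophenyl member, a dimethoxymethyl group in the dimethoxymethyl member. The rest of the account of the bonds serves both members alike. On the left-hand side stands an open chain. N1 carries a methyl group and is joined by a double bond to C4; C4 is joined by a single bond to N9, and N9 opens the azide unit N9, N2, N5, drawn with a positive formal charge on N2 and a negative one on N5. On the right-hand side stands a tetrazole, a five-membered ring. Its ring atoms are C4, N1, N5, N2 and N9, and the formal charges on N2 and N5 are gone. The bond that the right-hand side has and the left-hand side has not is N1-N5, which closes the ring; no bond between two atoms is gone. In the ring as drawn, N1-C4 and N2-N9 each drop to a single bond and C4-N9 rises to a double bond. On each side the changed group stands on C4, an atom whose bonds change, and C4 is next to N1, one end of the new bond. In the 3-nitrophenyl member a carbon of the benzene ring is bonded to C4, and the nitro group stands at the meta position of that ring. In the dimethoxymethyl member the carbon bonded to C4 bears the two methoxy groups.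

The four reaction energies are electronic energies, computed at B3LYP-D3(BJ)/def2-SVP; in the solvent model no structure is relaxed again: reactants and products stand as optimised in the gas phase; a difference of 1.0 kcal/mol or less is too close to call; above that, the lower reaction energy is the more negative or less positive one; right-hand side less left-hand side, taken between the reactant and the product, each at its lowest located minimum: that is either member's reaction energy. The 3-nitrophenyl member's reaction energy in the gas phase amounts to -18.1 kcal/mol, the dimethoxymethyl member's to -19.4 kcal/mol; the difference comes to 1.3 kcal/mol, and the lower value belongs to the dimethoxymethyl member. The reaction energies in a conductor-like polarizable continuum model of toluene are -21.0 kcal/mol (the 3-nitrophenyl member) and -22.1 kcal/mol (the dimethoxymethyl member); the dimethoxymethyl member's reaction energy is the lower of the two, by 1.1 kcal/mol. The difference, the dimethoxymethyl member's reaction energy less the 3-nitrophenyl member's, is what a formal exchange would cost or give: the dimethoxymethyl member's reaction forwards together with the 3-nitrophenyl member's backwards. The 3-nitrophenyl member's reaction energy shifts by -2.9 kcal/mol between the gas phase and the conductor-like model of toluene; the dimethoxymethyl member's shifts by -2.7 kcal/mol; with its sign, the difference is -1.3 kcal/mol before and -1.1 kcal/mol after the change, 0.2 kcal/mol apart. The count for this class covers 217 pairs built from 176 reactions: a pair's difference changes by a median of 0.2 kcal/mol, against 3.1 kcal/mol for a reaction energy alone, both as sizes; in eight pairs out of ten the change is 0.4 kcal/mol or less; of 57 pairs with a lower member in the gas phase, that member is still the lower in the conductor-like model of toluene in 47, the other one in none, and the call is too close in 10; that count includes this pair. For a pair of the class that was not counted, the difference in the gas phase is kept as the estimate in the conductor-like model of toluene, with 0.4 kcal/mol either way covering eight cases out of ten; the lower member stays the lower in 47 of 57 pairs that can be ranked; the 0.2 kcal/mol of a difference compares with 3.1 kcal/mol for a reaction energy on its own: at least double; whether the continuum model is right in itself, these counts do not say. For this pair the rule is off by 0.2 kcal/mol, a miss within the 0.4 kcal/mol that covers eight pairs in ten; the dimethoxymethyl member stays the lower member, in the gas phase and in the conductor-like model of toluene.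

How often such an estimate holds was counted on some computed cases of the class; for further cases it may hold less often.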